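A: The forecaster saw the two drawn structures, the list of bonds that change, the method and the medium. It saw no geometry of the saddle point and no energy. The reaction is `C[CH:1]([OH:2])[CH:7](O)[O:3]N>>C[CH:1]([O:3]N)[CH:7](O)[OH:2]`.

B: Let me read the drawing for myself. In the reactant `C[CH:1]([OH:2])[CH:7](O)[O:3]N`, C1 bears a methyl group and the hydroxyl oxygen O2. Its neighbour C7 bears another hydroxyl group and O3, which carries the amino group.

A: And in the product `C[CH:1]([O:3]N)[CH:7](O)[OH:2]` the two oxygens have changed places. C7-O2 forms and C1-O3 forms. C7-O3 breaks and C1-O2 breaks. The four reacting atoms make a ring of four at the transition state, and the product side is one molecule.

B: What did the forecaster make of that ring?

A: The forecaster pictured both oxygens bridging both carbons at once. It reasoned that two sigma bonds would have to be given up with only weak compensation from the partial bonds. The forecaster thought that the oxygen lone pairs, the second hydroxyl group and the methyl group would help somewhat, but it expected no dramatic relief from them. On the height of the barrier it therefore expected a very demanding step.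

B: And where did it put the transition state between the two sides?

A: The forecaster argued that the two oxygens are alike in size and that both carbons carry oxygen on either side of the arrow. It judged that the product should be about as stable as the reactant, so it expected no bias toward either side. The forecaster concluded that the transition state would be central. It expected the two breaking bonds to be stretched to the same length.

B: Then the geometry. What are the four distances in the ring?

A: The calculation gives C7-O2 at 2.00 Å and C1-O3 at 2.10 Å and C7-O3 at 2.09 Å and C1-O2 at 1.98 Å at the transition state.

B: Distances alone say nothing on shares of change. Which measure do we use for that?

A: A definition comes before any such figure: by bond order is meant the Wiberg bond order in the IAO basis, by charge the IAO charge, at B3LYP-D3(BJ)/def2-SVP on the data set's geometries. On the two breaking bonds, C7-O3 stands at 75% of its change in bond order at the transition state, and C1-O2 stands at 63% of its change in bond order.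

B: And the two forming bonds?

A: There C7-O2 stands at 32% of its change in bond order, and C1-O3 stands at 31% of its change in bond order. Over the whole ring, on average the four forming and breaking bonds stand at 50% of their change in bond order.

B: How do breaking and forming compare at one carbon, say C7?

A: The calculation finds that at the transition state, C7-O3 is further along than C7-O2. For the ring as a whole it gives a synchronicity of 0.75 at the transition state.

B: Do the charges say anything about the two oxygens?

A: The calculation puts -0.68 e on O2 at the transition state and -0.51 e on O3. The two carbons carry 0.29 e on C7 and 0.10 e on C1.

B: Now the energies. Under what convention do they stand?

A: The convention is this: what follows is electronic energy at B3LYP-D3/TZVP in the gas phase wherever nothing else is named, with each barrier counted from the reactant as the data set optimised it on its own. The RGD1 data set gives the energies, at B3LYP-D3/TZVP; ours, on the set's geometries, are the bond orders and charges, at B3LYP-D3(BJ)/def2-SVP; the set assigned the saddle point to this reaction with a trained classifier, and it reports no path followed from it at a DFT level.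

B: How high is the climb?

A: The calculation gives a 77.7 kcal/mol barrier in electronic energy at B3LYP-D3/TZVP in the gas phase (above the reactant as the data set optimised it on its own).

B: And the balance between the two sides?

A: It comes out as a reaction energy of 5.2 kcal/mol in electronic energy at B3LYP-D3/TZVP in the gas phase (between the molecules of the two sides, each as the data set optimised it on its own). For the way back the calculation gives a 72.5 kcal/mol reverse barrier in electronic energy at B3LYP-D3/TZVP in the gas phase (above the product as the data set optimised it on its own).

B: Then item by item. The barrier?

A: On the barrier: the blind forecast of 52.0 kcal/mol for the barrier in electronic energy at B3LYP-D3/TZVP in the gas phase (above the reactant as the data set optimised it on its own) lies 25.7 kcal/mol under the calculated value.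

B: The position of the transition state?

A: On the position: the blind forecast that the transition state would be central holds: the transition state is central.

B: The bond from C7 to the aminooxy oxygen?

A: On C7-O3: the blind forecast of 1.95 Å for C7-O3 at the transition state is 0.14 Å shorter than the calculated value and counts as a hit.

B: And the bond from C1 to the hydroxyl oxygen?

A: On C1-O2: the forecast of 1.95 Å for C1-O2 is 0.03 Å shorter than the calculated value and counts as a hit.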